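Here is the step for today, and you start from nothing but the drawing: `O=C1CC[N+:3](=[CH2:5])[N-:4]1.C/[CH:1]=[CH:8]/C=O>>C[C@H:1]1[CH2:5][N:3]2CCC(=O)[N:4]2[C@@H:8]1C=O`. The forecaster pictured a dipole running from the methylene carbon C5 through the positive nitrogen N3 to the anionic nitrogen N4. It thought of the double bond C1-C8 as polarised by the aldehyde, with C1 as the electrophilic carbon.

As drawn, from left to right, this step is a 1,3-dipolar cycloaddition of an azomethine imine to an alkene. Partner A is `[CH2:5]=[N+:3]1CCC(=O)[N-:4]1`, which bears N3, N4 and C5, and partner B is `C/[CH:1]=[CH:8]/C=O`, which bears C1 and C8.

What must change, as you read it off the drawing? C5-C1 forms, N4-C8 forms, C5-N3 drops to a single bond and C1-C8 drops to a single bond. The methyl group stays on C1 and the aldehyde group stays on C8.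

Which new bond should move ahead? The forecaster mistook C5 for the more nucleophilic end of the dipole toward C1, though in an azomethine imine the more nucleophilic end is the terminal nitrogen, here N4. It expected C5-C1 to be the shorter and more advanced bond at the transition state. The forecaster assumed that the methyl group on C1 would stretch that bond slightly. The forecaster judged that N4-C8 should stay noticeably longer, joining a delocalized nitrogen to the carbon that carries the aldehyde.

How high should the climb be? The forecaster reasoned that a strongly activated double bond and a stabilised but reactive dipole should together decide the height. And where should the saddle point sit on the path? The forecaster concluded that both forming bonds would still be long, with the structure closer to the reactants than to the product and the transition state early.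

Now you open the calculation, and you begin with the height. The setting, unless another is named: free energy (harmonic, 1 atm), ωB97M-V/def2-TZVP//B3LYP-D3(BJ)/def2-SVP, the gas phase, with a barrier measured from the complex of the two partners. The calculation arrives at a 17.0 kcal/mol barrier at ωB97M-V/def2-TZVP//B3LYP-D3(BJ)/def2-SVP in the gas phase, in free energy (harmonic, 1 atm), above the complex of the two partners. The blind forecast of 20.0 kcal/mol for the barrier in free energy (harmonic, 1 atm) above the complex of the two partners at ωB97M-V/def2-TZVP//B3LYP-D3(BJ)/def2-SVP in the gas phase proved 3.0 kcal/mol too high. Over the whole path comes a -23.8 kcal/mol reaction energy at ωB97M-V/def2-TZVP//B3LYP-D3(BJ)/def2-SVP in the gas phase, in free energy (harmonic, 1 atm), between the minima at the two ends of the path.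

Next you look at the saddle point itself, a structure with a single imaginary frequency of 445i cm-1. Take the new carbon-carbon bond: the optimised structure has C5-C1 at 1.99 Å at the transition state. The forecast of 2.18 Å for C5-C1 proved 0.19 Å too long. The bond to nitrogen stands with N4-C8 at 2.57 Å. The forecast of 2.48 Å for N4-C8 proved 0.09 Å too short, which counts as a hit. For scale, the path ends with C5-C1 at 1.54 Å at the product end of the path and N4-C8 at 1.45 Å.

What does reshaping the molecules cost? The calculation asks 10.9 kcal/mol of electronic energy to distort partner A into its transition-state shape at B3LYP-D3(BJ)/def2-SVP in the gas phase. For the other molecule it asks 12.2 kcal/mol of electronic energy to distort partner B into its transition-state shape at B3LYP-D3(BJ)/def2-SVP in the gas phase. Against that stands an electronic interaction energy of -24.2 kcal/mol between the two distorted partners at the transition state at B3LYP-D3(BJ)/def2-SVP in the gas phase.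

Which orbital pair do you look at? The gap from the HOMO of partner A to the LUMO of partner B at B3LYP-D3(BJ)/def2-SVP, 4.4 eV, is smaller than the gap from the HOMO of partner B to the LUMO of partner A at B3LYP-D3(BJ)/def2-SVP, 5.3 eV.

Now for the electrons. Bond orders are Wiberg bond orders in the IAO basis and charges are IAO charges, at B3LYP-D3(BJ)/def2-SVP. Where does the charge go? Partner A has given up 0.14 e of charge at the transition state, and partner B has taken up 0.14 e of charge at the transition state.

How far have the bonds come? The structure carries a bond order of 0.50 for C5-C1 at the transition state and a bond order of 0.17 for N4-C8. The two bonds drawn double stand at a bond order of 1.29 for C5-N3 and a bond order of 1.39 for C1-C8. C5-C1 has made 49% of its change in bond order, and N4-C8 has made 17% of its change in bond order. The two forming bonds have made 33% of their change in bond order on average. You can read the same motion in the vibration: of the stretching of the two forming bonds in the imaginary mode, C5-C1 makes up 95%. What form does the path take? The path runs in two stages through a single transition state, with no minimum between them.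

So where does that leave the saddle point? The blind forecast that the transition state would be early holds: the saddle point is early.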